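I start with what is drawn. The reactant is `[H]/N=C(/C=C(/C)N)OC`, with labels `[H]/[N:3]=[C:5]([O:7]C)/[CH:8]=[C:4](/C)N`. C5 carries the imine nitrogen N3, the methoxy oxygen O7 and the carbon C8. C8 has one hydrogen and is double-bonded to C4. C4 carries a methyl group and an amino group. The product is `C[O:7][C:4](C)(N)[CH:8]=[C:5]=[NH:3]`. There the methoxy group sits on C4, beside the methyl and the amino group, and C8, C5 and N3 stand in a cumulated chain.

Now the bonds. C4-O7 forms. C5-O7 breaks. C4-C8 drops to a single bond. C5-C8 rises to a double bond. No hydrogen moves. O7, C5, C8 and C4 make up the ring of four atoms at the transition state.

What would one expect from the drawing alone? The forecaster reasoned that a methoxy shift through such a small ring should lean on polar character. It reasoned that the amino group could support positive charge at C4 while the methoxy group departs like a methoxide. The forecaster expected negative charge to gather on N3. The oxygen would then let go of C5 and only afterwards close onto C4. The forecaster thought that a separated ion pair would be no minimum in the gas phase, so it expected one continuous stage. The forecaster judged that the product should lie above the reactant, since conjugation would be given up. It therefore expected a late transition state. The forecaster argued that the bridging geometry, the charge separation and the lost conjugation should all add to the barrier, and it guessed a value from them.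

Now I walk the path. Two conventions come in here. For the energies, unless something else is named, an energy here is an electronic energy at B3LYP-D3(BJ)/def2-SVP in the gas phase, and a barrier is counted from the minimum at the reactant end of the path. For the bonds, charges are IAO charges and bond orders are Wiberg bond orders in the IAO basis.

I look at the reactant end of the stretch and ask where O7 stands between its two carbons. The calculation gives this much: 3% into the stretch of the path in which the bonds change, the electronic energy at B3LYP-D3(BJ)/def2-SVP in the gas phase stands at 43.4 kcal/mol above the minimum at the reactant end of the path; C4-O7 is 2.41 Å long (bond order 0.02), C5-O7 is 1.43 Å long (0.90).

Next I go to the middle of the stretch. The thing to watch is again O7 and its two carbon partners. According to the calculation, 50% into that stretch the energy stands at 58.4 kcal/mol; C4-O7 is 1.96 Å long (bond order 0.35), C5-O7 is 1.68 Å long (0.57).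

Where is the top? The calculation says that the transition state comes at 51% of the stretch of the path in which the bonds change. On its position: the blind forecast that the transition state would be late does not hold: judged by how far the bond changes have come, the transition state is central.

Which of the two oxygen bonds goes ahead? At the top, by the calculated bond changes, C5-O7 and C4-O7 are about equally far along at the transition state. On the sequence: the blind forecast that C5-O7 would change before C4-O7 along the path stays open: the calculation does not settle it.

How many stages does the path have? On that count, the forecast that the path would run in one stage holds: the path has a single stage.

How high is the climb? The calculation gives a barrier of 58.4 kcal/mol in electronic energy above the minimum at the reactant end of the path at B3LYP-D3(BJ)/def2-SVP in the gas phase. A second calculation on the same geometries gives a barrier of 58.9 kcal/mol in electronic energy above the minimum at the reactant end of the path at ωB97M-V/def2-TZVP//B3LYP-D3(BJ)/def2-SVP in the gas phase. On the height: the blind forecast of 45.0 kcal/mol for the barrier in electronic energy above the minimum at the reactant end of the path at B3LYP-D3(BJ)/def2-SVP in the gas phase came out 13.4 kcal/mol too low.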